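Read as drawn, `C[N-:7][N+:6]#[C:1]C(F)(F)F.COC(=O)[CH:9]=[CH2:8]>>COC(=O)[C@H:9]1[C:1](C(F)(F)F)=[N:6][N:7](C)[CH2:8]1` places a trifluoromethyl group on C1 and a methyl group on N7 of one molecule, and a methyl ester group on C9 of the other, whose C8 is a bare methylene end. The step drawn here, read from left to right, is a 1,3-dipolar cycloaddition of a nitrile imine to an alkene. The nitrile imine `C[N-:7][N+:6]#[C:1]C(F)(F)F` is an open chain of C1, N6 and N7, with a formal positive charge on N6, a formal negative charge on N7 and a triple bond between C1 and N6. The alkene `[CH2:8]=[CH:9]C(=O)OC` is methyl acrylate, with its double bond between C9 and C8. The one molecule on the right, `COC(=O)[C@@H:9]1[CH2:8][N:7](C)[N:6]=[C:1]1C(F)(F)F`, is a neutral five-membered ring of C1, N6, N7, C8 and C9. Two bonds are new on the product side: C1-C9 forms, joining the carbon that bears the trifluoromethyl group to the carbon that bears the ester group, and N7-C8 forms, joining the methylated nitrogen to the methylene end. No atom leaves its partner. C9-C8 drops to a single bond, and C1-N6, triple on the left, is drawn double in the ring. C9 is now a stereocentre bearing hydrogen, the ester group, C1 and C8, and one configuration of it is drawn.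

Only the level of the energy changes: the geometries are those of B3LYP-D3(BJ)/def2-SVP; electronic energies in the gas phase are used throughout; by reaction energy is meant the difference between the separate, relaxed molecules of the two sides. This step's reaction energy is -69.2 kcal/mol at M06-2X/def2-TZVP and -72.5 kcal/mol at ωB97M-V/def2-TZVP: the reaction energy shifts by -3.3 kcal/mol. For this class (323 counted steps), the shift has its median at -3.4 kcal/mol; -4.1 kcal/mol to -2.9 kcal/mol holds eight of ten; this step, one of those counted, lies inside that span. As to a further step of the class, take 3.4 kcal/mol off its reaction energy at M06-2X/def2-TZVP to estimate the one at ωB97M-V/def2-TZVP, usually to within 0.7 kcal/mol, that span's farthest reach from its median; the margin is on the shift between the two levels alone, not on how accurate either level is. This step by the rule: -69.2 kcal/mol less 3.4 kcal/mol comes to -72.6 kcal/mol; the calculation at ωB97M-V/def2-TZVP has -72.5 kcal/mol; 0.1 kcal/mol apart, inside the margin.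

How often such an estimate holds was counted on some computed cases of the class; for further cases it may hold less often.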